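The bonds to be made and changed are named by the atom labels of this reaction: `C[C:8](C(=[OH+])/[CH:3]=[CH:1]/c1ccccc1)=[CH2:5]>>C[C+:8]1C(O)=[CH:3][C@H:1](c2ccccc2)[CH2:5]1`. The step drawn here, read from left to right, is a Nazarov cyclisation.

C5-C1 is the one new bond, and it forms between the two outer ends of the reactant's open carbon chain. C5-C8 drops to a single bond. C3-C1 drops to a single bond.

The reactant carries one positive charge, drawn on a ketone oxygen that bears a hydrogen. The carbon that carries this oxygen has no label, and it holds two arms. One arm starts at C8, which bears a methyl group and is double bonded to C5, a terminal methylene end with two hydrogens. The other arm starts at C3, which bears one hydrogen and is double bonded to C1. C1 bears one hydrogen and a phenyl ring, and the double bond between C3 and C1 is drawn trans.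

The product has a five-membered carbon ring, made of C1, C3, C5, C8 and the carbon that carries the oxygen. The positive charge now stands on C8, which keeps its methyl group. The oxygen is now a hydroxyl group, on a ring carbon that is double bonded to C3. C1 is now a stereocentre, drawn as one configuration, and it holds the phenyl ring and one hydrogen. C5 is now a ring methylene.

On geometries from B3LYP-D3(BJ)/def2-SVP throughout: electronic energies in the gas phase, with barriers from the reactant at its lowest located minimum. The barrier of this step: 21.8 kcal/mol at B3LYP-D3(BJ)/def2-SVP; 18.1 kcal/mol at ωB97M-V/def2-TZVP; the move, -3.7 kcal/mol. The 130 steps of its class computed alike show -1.2 kcal/mol in the median for that change, eight of ten between -3.5 kcal/mol and +0.6 kcal/mol: this step lies under the lower end of that span. For a next step of this class computed alike: add the class's median to the barrier at B3LYP-D3(BJ)/def2-SVP and allow for 2.3 kcal/mol: in eight of ten or more of these steps the sum lay that near the barrier at ωB97M-V/def2-TZVP. For this step the sum did not come within the allowance: 20.6 kcal/mol, 2.5 kcal/mol from its barrier at ωB97M-V/def2-TZVP; with nothing added the two barriers lie 3.7 kcal/mol apart; this step is one of the 130 steps counted.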